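`Cl/[CH:7]=[CH:9]/COC/[CH:1]=[CH:5]/[CH:2]=[CH2:3]`

Let us put the bonds on the board. C3-C7 forms and C1-C9 forms; those are the two new carbon-carbon bonds. Around them, C3-C2 drops to a single bond, C5-C1 drops to a single bond, C7-C9 drops to a single bond, and C2-C5 rises to a double bond. The whole thing happens inside one molecule, `Cl/[CH:7]=[CH:9]/COC/[CH:1]=[CH:5]/[CH:2]=[CH2:3]`. The diene carbons C1, C5, C2 and C3 sit at one end of an ether chain, and the chlorine-bearing alkene C7-C9 sits at the other end. C1 and C9 are already tied through the chain with its oxygen, so joining them closes a five-membered ether ring, and the product `Cl[C@H:7]1[CH2:3][CH:2]=[CH:5][C@H:1]2COC[C@@H:9]21` carries a six-membered carbocycle fused to it. Chlorine stays on C7 throughout. The saddle point that we have is the trans one.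

Now we need energies, and we need to say how we count them: what follows is electronic energy at B3LYP-D3(BJ)/def2-SVP in the gas phase wherever nothing else is named, with each barrier counted from the reactant at its lowest located minimum. The saddle point and the minima on both sides were optimised at that level, and everything else we write down comes from single points on those geometries.

How high is the climb at the geometry's own level, and what does the step give back? For the climb we have a 25.7 kcal/mol barrier in electronic energy above the reactant at its lowest located minimum at B3LYP-D3(BJ)/def2-SVP in the gas phase. For the whole step we find a reaction energy in electronic energy between the separate, relaxed molecules of the two sides at B3LYP-D3(BJ)/def2-SVP in the gas phase that comes to -35.1 kcal/mol.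

What does the number become when we change only the basis set? On the same geometries we obtain a 25.6 kcal/mol barrier in electronic energy above the reactant at its lowest located minimum at B3LYP-D3(BJ)/6-31G(d)//B3LYP-D3(BJ)/def2-SVP in the gas phase. Put against the home level, going from B3LYP-D3(BJ)/def2-SVP to B3LYP-D3(BJ)/6-31G(d)//B3LYP-D3(BJ)/def2-SVP, in electronic energy in the gas phase, moves the barrier, counted from the reactant at its lowest located minimum, by 0.1 kcal/mol, which counts as about the same.

Next on the board is the level of the same family that carries no correction term in its name. Here the computed value is a 32.0 kcal/mol barrier in electronic energy above the reactant at its lowest located minimum at B3LYP/6-31G(d)//B3LYP-D3(BJ)/def2-SVP in the gas phase. As a difference, going from B3LYP-D3(BJ)/def2-SVP to B3LYP/6-31G(d)//B3LYP-D3(BJ)/def2-SVP, in electronic energy in the gas phase, raises the barrier, counted from the reactant at its lowest located minimum, by 6.3 kcal/mol. The step itself has a reaction energy in electronic energy between the separate, relaxed molecules of the two sides at B3LYP/6-31G(d)//B3LYP-D3(BJ)/def2-SVP in the gas phase that comes to -30.3 kcal/mol.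

We turn to another name in the list. This level comes out with a 23.5 kcal/mol barrier in electronic energy above the reactant at its lowest located minimum at PBE0-D3(BJ)/def2-SVP//B3LYP-D3(BJ)/def2-SVP in the gas phase, and going from B3LYP-D3(BJ)/def2-SVP to PBE0-D3(BJ)/def2-SVP//B3LYP-D3(BJ)/def2-SVP, in electronic energy in the gas phase, lowers the barrier, counted from the reactant at its lowest located minimum, by 2.2 kcal/mol. For the whole step it leaves us with a reaction energy in electronic energy between the separate, relaxed molecules of the two sides at PBE0-D3(BJ)/def2-SVP//B3LYP-D3(BJ)/def2-SVP in the gas phase that comes to -45.4 kcal/mol.

One level remains. How does the same saddle point look there? We write down a 28.3 kcal/mol barrier in electronic energy above the reactant at its lowest located minimum at M06-2X/6-311+G(d,p)//B3LYP-D3(BJ)/def2-SVP in the gas phase. For the step as a whole this level has a reaction energy in electronic energy between the separate, relaxed molecules of the two sides at M06-2X/6-311+G(d,p)//B3LYP-D3(BJ)/def2-SVP in the gas phase that comes to -37.9 kcal/mol. Against the level of the geometry, going from B3LYP-D3(BJ)/def2-SVP to M06-2X/6-311+G(d,p)//B3LYP-D3(BJ)/def2-SVP, in electronic energy in the gas phase, raises the barrier, counted from the reactant at its lowest located minimum, by 2.6 kcal/mol.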